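`N#C[C:9]1(C#N)[CH2:7][N:1]1c1ccccc1`

The change in this series sits in C9-C7, which breaks, and in N1-C7, which rises to a double bond. No new pair of atoms becomes bonded: the two atoms of N1-C7 are already joined in the reactant, and the product draws them with a double bond. The phenyl member displays the whole event: `N#C[C:9]1(C#N)[CH2:7][N:1]1c1ccccc1>>N#C[C-:9](C#N)[N+:1](c1ccccc1)=[CH2:7]`. Its reactant, `N#C[C:9]1(C#N)[CH2:7][N:1]1c1ccccc1`, holds a three-membered ring. The atoms of that ring are N1, C7 and C9. C7 is a methylene carbon, C9 bears two cyano groups, and N1 bears the group that varies. When C9-C7 breaks, the ring opens and a chain runs from C7 through N1 to C9. C7 starts with bonds to N1, to C9 and to two hydrogens, and ends with N1 and the two hydrogens alone. N1 keeps its link to C9 and its link to the carbon of the attached ring in both structures. No atom enters and no atom leaves, and no hydrogen moves: one molecule goes in, one molecule comes out, and the two are isomers. The reactant is drawn with no formal charges. The product, `[CH2:7]=[N+:1](c1ccccc1)[C-:9](C#N)C#N`, is drawn with a positive formal charge on N1 and a negative formal charge on C9, on neighbouring atoms.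

What differs from member to member is the group on N1; C7, C9 and the two cyano groups on C9 are the same throughout. In every member that group is a phenyl ring bonded directly to N1 through one of its carbons, and N1 is itself one of the reacting atoms. Neither C7 nor C9 carries any of the ring's substituents. The drawings sort the members by the place of those substituents. The phenyl member has none. Three members carry one substituent at the ring position opposite the carbon bonded to N1: the 4-cyanophenyl member, `N#Cc1ccc([N:1]2[CH2:7][C:9]2(C#N)C#N)cc1`, the 4-methoxyphenyl member, `COc1ccc([N:1]2[CH2:7][C:9]2(C#N)C#N)cc1`, and the 4-fluorophenyl member, `N#C[C:9]1(C#N)[CH2:7][N:1]1c1ccc(F)cc1`. The cyano group of the 4-cyanophenyl member stands on the varied ring and is a separate group from the two on C9. The 3,5-difluorophenyl member, `N#C[C:9]1(C#N)[CH2:7][N:1]1c1cc(F)cc(F)c1`, has two fluorine atoms, each on a ring carbon beside that opposite position. The pentafluorophenyl member, `N#C[C:9]1(C#N)[CH2:7][N:1]1c1c(F)c(F)c(F)c(F)c1F`, has fluorine on all five free ring positions, and it is the one member with substituents on the two ring carbons next to the carbon bonded to N1.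

Three questions stay open from the drawings. How high is the climb to the saddle point in each member? Which quantity changes from member to member along with that height? And how far along the path does each saddle point lie?

The heights come next. Unless something else is named, an energy here is an electronic energy at ωB97M-V/def2-TZVP on geometries from B3LYP-D3(BJ)/def2-SVP in the gas phase, and a barrier is counted from the reactant at its lowest located minimum. Going from the bare ring to a cyano group opposite the carbon bonded to N1, the calculation finds that the barrier in electronic energy above the reactant at its lowest located minimum at ωB97M-V/def2-TZVP//B3LYP-D3(BJ)/def2-SVP in the gas phase for the 4-cyanophenyl member, 33.5 kcal/mol, is higher than that for the phenyl member, 32.3 kcal/mol. With a methoxy group at that same position, the computed climb stands at a barrier of 31.7 kcal/mol in electronic energy above the reactant at its lowest located minimum at ωB97M-V/def2-TZVP//B3LYP-D3(BJ)/def2-SVP in the gas phase for the 4-methoxyphenyl member. For the ring with fluorine on all five free positions, the highest barrier in electronic energy above the reactant at its lowest located minimum at ωB97M-V/def2-TZVP//B3LYP-D3(BJ)/def2-SVP in the gas phase in the series is 38.5 kcal/mol, for the pentafluorophenyl member. Two members remain, each with fluorine on the ring and hydrogen on both ring carbons next to the carbon bonded to N1. For this pair, the barrier in electronic energy above the reactant at its lowest located minimum at ωB97M-V/def2-TZVP//B3LYP-D3(BJ)/def2-SVP in the gas phase for the 4-fluorophenyl member, 32.5 kcal/mol, and that for the 3,5-difluorophenyl member, 33.3 kcal/mol, are about the same. All six members span a range of 6.8 kcal/mol between the lowest and the highest value of the barrier in electronic energy above the reactant at its lowest located minimum at ωB97M-V/def2-TZVP//B3LYP-D3(BJ)/def2-SVP in the gas phase in the series. The barriers taken directly from the geometry calculation, on the same structures, span a range of 5.4 kcal/mol between the lowest and the highest value of the barrier in electronic energy above the reactant at its lowest located minimum at B3LYP-D3(BJ)/def2-SVP in the gas phase in the series.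

The varied ring is attached at N1, and N1 is the atom on which the drawn product places its positive charge. Does the charge on that atom in the reactant change along with the barrier? One convention comes in here: charges are IAO charges and bond orders are Wiberg bond orders in the IAO basis, at B3LYP-D3(BJ)/def2-SVP. Three of the computed reactants carry N1 with a charge of -0.20 e at the reactant end of the path for the phenyl member, N1 with a charge of -0.19 e at the reactant end of the path for the 4-cyanophenyl member and N1 with a charge of -0.20 e at the reactant end of the path for the 4-methoxyphenyl member. The remaining three carry N1 with a charge of -0.20 e at the reactant end of the path for the pentafluorophenyl member, N1 with a charge of -0.20 e at the reactant end of the path for the 4-fluorophenyl member and N1 with a charge of -0.19 e at the reactant end of the path for the 3,5-difluorophenyl member. Across the series the barrier in electronic energy above the reactant at its lowest located minimum at ωB97M-V/def2-TZVP//B3LYP-D3(BJ)/def2-SVP in the gas phase shows no usable straight-line relation with the charge on N1 at the reactant end of the path.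

Where, then, does each saddle point stand on the way from the closed ring to the open chain? The transition state of the phenyl member is central, and the transition state of the 4-cyanophenyl member is central. Next, the transition state of the 4-methoxyphenyl member is central, and the transition state of the 4-fluorophenyl member is central. With two fluorine atoms on the ring, the transition state of the 3,5-difluorophenyl member is central. With fluorine on all five free positions, the transition state of the pentafluorophenyl member is late.

Where does the open product of each member lie relative to its reactant? In rising order of the reaction energy in electronic energy between the separate, relaxed molecules of the two sides at ωB97M-V/def2-TZVP//B3LYP-D3(BJ)/def2-SVP in the gas phase: the 4-methoxyphenyl member, 5.1 kcal/mol; the 4-fluorophenyl member, 6.4 kcal/mol, and the phenyl member, 6.5 kcal/mol, about the same; the 3,5-difluorophenyl member, 8.7 kcal/mol, and the 4-cyanophenyl member, 8.8 kcal/mol, about the same; the pentafluorophenyl member, 10.8 kcal/mol. Does the reaction energy go along with the barrier here? Among the six members, in every pair that differs in both, the lower barrier in electronic energy above the reactant at its lowest located minimum at ωB97M-V/def2-TZVP//B3LYP-D3(BJ)/def2-SVP in the gas phase goes with the lower reaction energy between the separate, relaxed molecules of the two sides.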